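Note to self, reading the groups straight off the drawing `CCC[C:3](=[O:8])[N-:2][N+:4]#[C:5]c1ccccc1>>CCC[c:3]1[o:8][c:5](-c2ccccc2)[n:4][n:2]1`: C3 carries a propyl chain, C5 carries a phenyl ring, and these are the two substituents on the atoms that react.

As drawn, from left to right, this step is a ring closure of an N-acyl nitrile imine to a 1,3,4-oxadiazole.

Now the reactant, atom by atom. C3 is a carbonyl carbon: it holds the propyl chain, a double bond to O8 and a single bond to N2. N2 has the formal negative charge and two neighbours, C3 and N4. N4 has the formal positive charge and a triple bond to C5. C5 has two neighbours, N4 and the phenyl ring. Following the bonds from the oxygen gives O8, C3, N2, N4, C5: an open chain of five atoms, with O8 at one end and C5 at the other. The two formal charges sit on neighbouring nitrogens and cancel, so the molecule is neutral overall. None of these five atoms bears a hydrogen.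

What changes: one bond forms, C5-O8, and it joins the two ends of the chain. Nothing breaks. Three bonds change order. C3-O8 drops to a single bond. N2-C3 rises to a double bond. C5-N4, drawn as a triple bond in the reactant, is drawn as a double bond in the product. The bond between the two nitrogens is single on both sides, and the propyl chain and the phenyl ring stay on C3 and C5. No hydrogen moves, so reactant and product are isomers.

New in the product is a five-membered ring closed through O8, which now bears both C3 and C5, and the drawing has no formal charges left.

In this class one molecule passes through the saddle point; level, geometries and harmonic frequencies: B3LYP-D3(BJ)/def2-SVP; an ideal gas, 298.15 K, 1 atm; barriers count from the reactant at its lowest located minimum.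

The Gibbs free energy of activation is the electronic barrier plus the changes in zero-point energy and thermal enthalpy, plus the entropy term, which is minus the temperature times the change in entropy.

In electronic energy 6.8 kcal/mol, in free energy 7.6 kcal/mol: this reaction's correction comes to +0.8 kcal/mol.

One molecule keeps its translation and nearly all its rotation: the entropy term alone comes to +1.8 kcal/mol.

97 reactions of the class are counted: their median correction is +0.8 kcal/mol, and four of five run from +0.4 kcal/mol to +1.4 kcal/mol; here it lies inside that range.

A margin of 0.6 kcal/mol around the electronic barrier plus 0.8 kcal/mol took in at least four in five of these reactions: keep it for a further reaction.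

For this reaction the sum is 7.6 kcal/mol, the computed barrier 7.6 kcal/mol: a gap of 0.0 kcal/mol, inside the margin.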